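`O=[N+]([O-])c1cccc(/[CH:5]=[CH:3]/[CH2:8][O:6][C:7](C(F)(F)F)=[NH:9])c1`

Start with the ring of six reacting atoms at the saddle point: N9, C7, O6, C8, C3 and C5. Where do you find them? Here is the reaction as drawn: `O=[N+]([O-])c1cccc(/[CH:5]=[CH:3]/[CH2:8][O:6][C:7](C(F)(F)F)=[NH:9])c1>>O=[N+]([O-])c1cccc([C@@H:5]([NH:9][C:7](C(F)(F)F)=[O:6])[CH:3]=[CH2:8])c1`.

Walk along the chain in the reactant. N9 carries one hydrogen and is double-bonded to C7. C7 bears the trifluoromethyl group and a single bond to O6. O6 is joined to the methylene carbon C8, C8 to C3, and C3 is double-bonded to C5, which holds the benzene ring with its nitro group. Now look at the product. C5 carries N9, O6 sits on C7 as a carbonyl oxygen, and C8 is the methylene end of a terminal alkene.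

Which bonds must change? N9-C5 forms and O6-C8 breaks. C7-O6 rises to a double bond and N9-C7 drops to a single bond. C8-C3 rises to a double bond and C3-C5 drops to a single bond. The step drawn here, read from left to right, is a [3,3]-sigmatropic rearrangement of an allylic imidate to an amide (the Overman type). At the saddle point, the six atoms lie roughly as in the chair form of cyclohexane.

That saddle point and the minima on both sides were optimised at B3LYP-D3(BJ)/def2-SVP, and every other level here is a single point on those geometries. The level is B3LYP-D3(BJ)/def2-SVP in the gas phase, the energies are given in electronic energy and a barrier is counted from the reactant at its lowest located minimum, unless something else is named. So what can you ask? How high is the barrier at each level, and how far does the number differ from one level to another?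

Take the shifts in the barrier first. From B3LYP-D3(BJ)/def2-SVP to M06-2X/6-31G(d)//B3LYP-D3(BJ)/def2-SVP the barrier, counted from the reactant at its lowest located minimum, rises by 7.7 kcal/mol; both barriers are in electronic energy in the gas phase. Next come two levels that share a functional and differ in basis set. From B3LYP-D3(BJ)/def2-SVP to ωB97X-D/6-311+G(d,p)//B3LYP-D3(BJ)/def2-SVP the barrier, counted from the reactant at its lowest located minimum, rises by 3.6 kcal/mol; both barriers are in electronic energy in the gas phase. For the last of the three, from B3LYP-D3(BJ)/def2-SVP to ωB97X-D/def2-TZVP//B3LYP-D3(BJ)/def2-SVP the barrier, counted from the reactant at its lowest located minimum, rises by 5.3 kcal/mol; both barriers are in electronic energy in the gas phase.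

And the barriers themselves? Keep the same order of levels: on the geometries optimised at B3LYP-D3(BJ)/def2-SVP, the saddle point's and those of the minima on both sides, the barrier in electronic energy above the reactant at its lowest located minimum in the gas phase comes to 32.3 kcal/mol at B3LYP-D3(BJ)/def2-SVP, 40.0 kcal/mol at M06-2X/6-31G(d), 35.9 kcal/mol at ωB97X-D/6-311+G(d,p) and 37.6 kcal/mol at ωB97X-D/def2-TZVP.

Now turn to the two ends of the step, and ask what separates the amide from the imidate. The geometry's own level gives a reaction energy of -14.5 kcal/mol between the reactant and the product, each at its lowest located minimum, in electronic energy at B3LYP-D3(BJ)/def2-SVP in the gas phase. The first single point gives a reaction energy of -12.0 kcal/mol between the reactant and the product, each at its lowest located minimum, in electronic energy at M06-2X/6-31G(d)//B3LYP-D3(BJ)/def2-SVP in the gas phase. Next comes a reaction energy of -16.0 kcal/mol between the reactant and the product, each at its lowest located minimum, in electronic energy at ωB97X-D/6-311+G(d,p)//B3LYP-D3(BJ)/def2-SVP in the gas phase, and the last single point gives a reaction energy of -14.6 kcal/mol between the reactant and the product, each at its lowest located minimum, in electronic energy at ωB97X-D/def2-TZVP//B3LYP-D3(BJ)/def2-SVP in the gas phase.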